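`C[C@:5]1(c2ccc(C#N)cc2)[CH:7]=[CH:3][O:9]1>>C/[C:5](c1ccc(C#N)cc1)=[CH:7]/[CH:3]=[O:9]`

`C[C@@:5]1(c2c(F)c(F)c(F)c(F)c2F)[CH:7]=[CH:3][O:9]1>>C/[C:5](c1c(F)c(F)c(F)c(F)c1F)=[CH:7]/[CH:3]=[O:9]`

As drawn, from left to right, either reaction is a four-electron ring opening of a 2H-oxete.

The single change in constitution between the two structures is the aryl group on C5: the 4-cyanophenyl member carries a 4-cyanophenyl group there, and the pentafluorophenyl member carries a pentafluorophenyl group. In the 4-cyanophenyl group, the cyano group stands on the ring carbon opposite the point of attachment. In the pentafluorophenyl group, fluorine occupies all five ring positions open to substitution. Each of these groups is attached through a ring carbon, and everything else in the two drawings is identical, except that the reactants are drawn with opposite configurations at C5, which does not affect the barriers.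

Each reactant is a four-membered ring of one oxygen atom and three carbon atoms. Within this ring, C5 is bonded to O9 and to C7, C7 is doubly bonded to C3, and C3 is bonded to O9. Outside the ring, C5 also bears a methyl group, which makes it a fully substituted carbon.

The reaction as drawn is the same for both members. O9-C5 breaks, and the ring opens. O9-C3 rises to a double bond, C7-C5 rises to a double bond, and C3-C7 drops to a single bond. C5, which bears the varied group, is thus itself an atom that loses a bond.

Each product is an open-chain unsaturated aldehyde, with C3 as the aldehyde carbon and O9 as its oxygen. At the other end of the chain, C5 bears the methyl group and the aryl group.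

The barriers are given in electronic energy, in the gas phase; no structure is optimised anew for either level: the geometries are those of B3LYP-D3(BJ)/def2-SVP; a gap is called only where it is larger than 1.0 kcal/mol; the zero of both barriers is the reactant at its lowest located minimum.

For the 4-cyanophenyl member the barrier at B3LYP-D3(BJ)/def2-SVP is 22.2 kcal/mol, for the pentafluorophenyl member it is 23.9 kcal/mol, a gap of 1.7 kcal/mol with the 4-cyanophenyl member as the lower.

At ωB97M-V/def2-TZVP the calculation gives 26.8 kcal/mol for the 4-cyanophenyl member and 28.4 kcal/mol for the pentafluorophenyl member; between the two lies a gap of 1.6 kcal/mol, the 4-cyanophenyl member being the lower.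

With the change of level the 4-cyanophenyl member's barrier moves by +4.6 kcal/mol and the pentafluorophenyl member's by +4.5 kcal/mol: the gap (the pentafluorophenyl member's barrier less the 4-cyanophenyl member's) goes from +1.7 kcal/mol to +1.6 kcal/mol and so moves by 0.1 kcal/mol.

For the 368 pairs counted in this class, which 264 reactions make up, a single barrier moves by a median of 3.5 kcal/mol, the gap of a pair by a median of 0.3 kcal/mol, signs left aside; eight of ten gaps stay within 1.5 kcal/mol; the order that is called at B3LYP-D3(BJ)/def2-SVP, in 296 pairs, stands at ωB97M-V/def2-TZVP in 279, is turned round in none and is too close to call in 17; the count takes in this pair too.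

If a further pair of this class is in question, the gap at B3LYP-D3(BJ)/def2-SVP carries over to ωB97M-V/def2-TZVP as it is, within 1.5 kcal/mol in eight cases of ten; the barriers themselves move at least twice as far: 3.5 kcal/mol in the median against 0.3 kcal/mol; these numbers are on the change of level alone, not on how true either level is.

The gap of this pair moves by 0.1 kcal/mol, which lies within the 1.5 kcal/mol that covers eight cases of ten; the pair's order holds: the 4-cyanophenyl member has the lower barrier at B3LYP-D3(BJ)/def2-SVP and at ωB97M-V/def2-TZVP.

How often such an estimate holds was counted on some computed cases of the class; for further cases it may hold less often.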